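The tert-butyl member: `CC(C)(C)[C:5]1=[CH:8][C@@H:11]2[O:2][C:9](=O)[C@@:10]1(Cl)[CH:6]=[CH:7]2>>O=[C:9]=[O:2].CC(C)(C)[c:5]1[c:10](Cl)[cH:6][cH:7][cH:11][cH:8]1`. The bromo member: `O=[C:9]1[O:2][C@@H:11]2[CH:7]=[CH:6][C@@:10]1(Cl)[C:5](Br)=[CH:8]2>>O=[C:9]=[O:2].Cl[c:10]1[cH:6][cH:7][cH:11][cH:8][c:5]1Br`. The pair shown is made of two reactions of a single class: from left to right as drawn, a retro-Diels-Alder loss of carbon dioxide from the bicyclic adduct of a 2-pyrone and an alkyne each time.

Same in both members: the left-hand side is one bicyclic molecule, the right-hand side two molecules. On the left, a carbon ring C5, C8, C11, C7, C6, C10 has double bonds at C5-C8 and C6-C7, chlorine on C10, and a bridge from C10 to C11 made of the carbonyl carbon C9 and the ring oxygen O2. On the right stand carbon dioxide, holding C9 and O2, and a benzene ring built from those same six carbons. Gone on the right are C10-C9 and C11-O2. O2-C9 rises to a double bond. C10-C6, C10-C5, C7-C11 and C11-C8, drawn single on the left, are benzene ring bonds on the right, as are C5-C8 and C6-C7. The right-hand side has no bond between atoms that are unbonded on the left. The one group that changes is the group on C5: tert-butyl in the tert-butyl member, bromine in the bromo member. On both sides it stands on C5, itself an atom whose ring bonds change, next to C10, the carbon of the broken C10-C9, and with C8 between it and C11, the carbon of the broken C11-O2.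

For both members the reaction energy is taken between the separate, relaxed molecules of the two sides, right-hand side less left-hand side; gas phase and electronic energy are common to the four reaction energies; reaction energies are ranked with their signs, the more negative being the lower, and not ranked at 1.0 kcal/mol or less apart; the four numbers rest on the structures optimised at B3LYP-D3(BJ)/def2-SVP. Taken at B3LYP-D3(BJ)/def2-SVP, the reaction energy is -49.1 kcal/mol in the tert-butyl member's case and -53.3 kcal/mol in the bromo member's; the difference comes to 4.2 kcal/mol, and the lower value belongs to the bromo member. The tert-butyl member has a reaction energy of -54.9 kcal/mol at B3LYP-D3(BJ)/def2-TZVP, the bromo member one of -59.0 kcal/mol: the bromo member is lower in reaction energy by 4.1 kcal/mol. On paper, the bromo member's reaction forwards and the tert-butyl member's backwards add up to an exchange, whose energy is the bromo member's reaction energy less the tert-butyl member's. On going from B3LYP-D3(BJ)/def2-SVP to B3LYP-D3(BJ)/def2-TZVP the reaction energy of the tert-butyl member shifts by -5.8 kcal/mol, the one of the bromo member by -5.7 kcal/mol; the difference was -4.2 kcal/mol and becomes -4.1 kcal/mol: a change of 0.1 kcal/mol. For this class the count runs over 326 pairs, which draw on 245 reactions: by size, reaction energies shift by 5.4 kcal/mol in the median and differences change by 0.3 kcal/mol; eight in ten differences change by no more than 0.5 kcal/mol; a lower member can be named at B3LYP-D3(BJ)/def2-SVP in 247 pairs: at B3LYP-D3(BJ)/def2-TZVP the same member is lower in 228, the other in none, and the call is too close in 19; this pair is part of that count. On a further pair from this class, take the difference at B3LYP-D3(BJ)/def2-TZVP to be its value at B3LYP-D3(BJ)/def2-SVP: within 0.5 kcal/mol of that value eight times out of ten; the lower member stays the lower in 228 of 247 pairs that can be ranked; one reaction energy alone shifts by 5.4 kcal/mol in the median, at least double the 0.3 kcal/mol of a difference; whether either level is right in itself, these counts do not say. This pair's own difference changes by 0.1 kcal/mol between the two settings, within the rule's 0.5 kcal/mol; the ranking is the same both times: the bromo member lies lower at B3LYP-D3(BJ)/def2-SVP and at B3LYP-D3(BJ)/def2-TZVP.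

How often such an estimate holds was counted on some computed cases of the class; for further cases it may hold less often.

On the same geometries the more reliable ωB97M-V/def2-TZVP gives reaction energies of -45.1 kcal/mol for the tert-butyl member and -49.5 kcal/mol for the bromo member.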